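The task is to find the bonds that have to be made and broken between the labelled atoms of this reaction: `C=CC[N+:8](=[CH2:2])[O-:6].Br[C:1]#[CH:5]>>C=CC[N:8]1[CH2:2][CH:5]=[C:1](Br)[O:6]1`. As drawn, from left to right, this step is a 1,3-dipolar cycloaddition of a nitrone to an alkyne.

C2-C5 and O6-C1 are the two bonds that have to be made, and no bond breaks outright. C2-N8 drops to a single bond, and C5-C1 drops to a double bond. N8-O6 is drawn as a single bond on both sides of the arrow.

The nitrone `C=CC[N+:8](=[CH2:2])[O-:6]` supplies three of the reacting atoms. C2 is a methylene end, with two hydrogens, double-bonded to N8. N8 carries a positive formal charge and an allyl group. O6 sits on N8 and carries a negative formal charge. The carbon-carbon double bond of the allyl group is drawn unchanged in the reactant and the product, and none of its atoms bears a label.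

The partner `[CH:5]#[C:1]Br` is bromoacetylene, and it supplies the other two reacting atoms. C1 carries the bromine and C5 carries a hydrogen, with a triple bond between them. The pairing as drawn joins the methylene carbon C2 to the hydrogen-bearing C5, and O6 to the bromine-bearing C1. At the saddle point, these reacting atoms form a ring of five atoms.

The product `C=CC[N:8]1[CH2:2][CH:5]=[C:1](Br)[O:6]1` has a new five-membered ring made of N8, C2, C5, C1 and O6, with both formal charges gone. C1 bears bromine and O6 in this ring, C5 bears its hydrogen, and N8 bears the allyl group.

Gas phase, electronic energies, barriers from the separated molecules; the geometries come from B3LYP-D3(BJ)/def2-SVP. +3.5 kcal/mol: by so much this step's barrier moves from B3LYP-D3(BJ)/def2-SVP, 7.1 kcal/mol, to B3LYP-D3(BJ)/def2-TZVP, 10.6 kcal/mol. Its class, 194 steps computed alike, has a median of +4.6 kcal/mol for that change, with eight of ten from +3.8 kcal/mol to +5.4 kcal/mol: this step lies under the lower end of that span. A next step of this class computed alike: its barrier at B3LYP-D3(BJ)/def2-SVP plus the class's median, give or take 0.8 kcal/mol, is what to expect at B3LYP-D3(BJ)/def2-TZVP: it held in eight of ten or more of these steps. This step's own sum, 11.7 kcal/mol, misses its barrier at B3LYP-D3(BJ)/def2-TZVP by 1.1 kcal/mol: more than the allowance.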